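How far along its path does the saddle point of the step `CCOC[C:6]#[CH:2].C[BH:5]C>>CCOC/[CH:6]=[CH:2]/[B:5](C)C` lie, and where does that place this step among its like?

The answer starts at the reacting atoms as drawn. On the left stands an ethyl propargyl ether. C2 is the end carbon of its triple bond and bears one hydrogen as its sole substituent. C6, the other carbon of the triple bond, bears a methylene group. That methylene group is joined to the ether oxygen, and the oxygen carries an ethyl group, which places the oxygen on neither reacting carbon but on the atom next to C6. The second molecule is dimethylborane: B5 bears two methyl groups and H5. The product is an alkenylborane that keeps the whole ether chain.

As drawn, from left to right, this step is a hydroboration of an alkyne by a free monomeric borane, boron and hydrogen adding to one side over four centres.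

The account of the step goes atom by atom. C2-B5 forms, which puts boron on the end carbon of the alkyne, the carbon that bears the hydrogen. C6-H5 forms, which puts the hydrogen from boron on the carbon that bears the methylene group. B5-H5 breaks. Two bonds therefore form and one breaks, and all three of them belong to the same step. The alkyne's triple bond C2-C6 stands as a double bond in the product. In the product, C2 bears its original hydrogen and the boron atom, while C6 bears the former H5 and the methylene group. B5 holds on to both methyl groups and has three substituents on each side of the arrow: two methyl groups and H5 in the reactant, two methyl groups and C2 in the product. The ether oxygen and the ethyl group keep all their bonds as drawn.

How far a bond has come means the share that it has made of its change in Wiberg bond order between the path's two ends; energies are electronic, at B3LYP-D3(BJ)/def2-SVP, in the gas phase, counted from the complex of the two partners.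

This step's barrier is 5.2 kcal/mol and its reaction energy -49.5 kcal/mol.

The saddle point in numbers: C2-B5 1.82 Å (bond order 0.50), C6-H5 1.94 Å (bond order 0.08) and B5-H5 1.24 Å (bond order 0.80).

The 92 steps of its class, computed alike, have a median of 28% for how far the three forming and breaking bonds have come at the saddle point, and eight of ten lie between 21% and 34%; here it is 24% on the mean: this step lies inside that span.

Cut in two at their median reaction energy, -48.9 kcal/mol, these steps part so: the more downhill half has its saddle points at a median of 26%, the other half at 29%: 3 points apart, the more downhill half the less far along, but step by step the tie is weak (a correlation of +0.27 between reaction energy and progress; under +0.50): in this class the two halves do not part clearly; this step is of the more downhill half.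

The 167 classes computed alike, cut in three by their median reaction energies: in the most downhill third (-107.9 kcal/mol to -35.0 kcal/mol) the classes' saddle points lie at a median of 26%, in the middle third at 39%, in the third at the uphill end (-7.8 kcal/mol to +38.4 kcal/mol) at 51%; this step's class, at -48.9 kcal/mol, is of the first third; for related steps textbooks know this direction, the more downhill the earlier the saddle point, as the Hammond postulate.

Within 7 points of the median of this step's class: there lie eight of ten or more of its steps, and so much a next step of the class has to allow for.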